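Look with me at the groups on the reacting atoms in this reaction: `CC(C)(Cl)[C:2]#[CH:8].C[BH:7]C>>CC(C)(Cl)/[CH:2]=[CH:8]/[B:7](C)C`. The step drawn here, read from left to right, is a hydroboration of an alkyne by a free monomeric borane, boron and hydrogen adding to one side over four centres. On the left you have two molecules. The alkyne `[CH:8]#[C:2]C(C)(C)Cl` ends in C8, which carries one hydrogen; its other alkyne carbon, C2, is joined to a carbon bearing a chlorine atom and two methyl groups. The borane `C[BH:7]C` is dimethylborane: B7 holds two methyl groups and H7. What stands on the right? One molecule, `C[B:7](C)/[CH:8]=[CH:2]/C(C)(C)Cl`, an alkenylborane. Which bonds are new there? C8-B7 and C2-H7. Which bond is gone? B7-H7: H7 passes from boron to C2. And the link between the two carbons? You see C8-C2 drawn triple in the alkyne and double in the product. What sits at each end of that double bond? C8 holds the dimethylboryl group and its hydrogen; C2 holds the former H7 and the chlorine-bearing carbon. Each reaction energy is taken between the separate, relaxed molecules of the two sides; all energies are electronic energies in the gas phase; only the level of the energy changes: the geometries are those of B3LYP-D3(BJ)/def2-SVP. This step's reaction energy reads -56.7 kcal/mol at B3LYP-D3(BJ)/def2-SVP and -52.4 kcal/mol at B3LYP-D3(BJ)/def2-TZVP: the reaction energy shifts by +4.3 kcal/mol. In this class, with 104 steps counted, the shift has its median at +4.4 kcal/mol; +4.0 kcal/mol to +5.3 kcal/mol holds eight of ten; among those counted, this step lies inside that span. As to a further step of the class, its reaction energy at B3LYP-D3(BJ)/def2-SVP plus 4.4 kcal/mol stands for the one at B3LYP-D3(BJ)/def2-TZVP, give or take 0.9 kcal/mol, that span's farthest reach from its median; that margin is on the change of level alone. Worked on this step, -56.7 kcal/mol plus 4.4 kcal/mol makes -52.3 kcal/mol, against -52.4 kcal/mol at B3LYP-D3(BJ)/def2-TZVP, a gap of 0.1 kcal/mol, inside the margin.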